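How high is the barrier for this step? Here it is with the reacting atoms labelled: `[CH2:2]=[CH:1]CN(c1c(c(C)c(c[c:8]1)F)C)C(c1cc(S(=O)(NC2(C)COC2)=O)ccc1)=O>>N1(C(c2cccc(c2)S(NC2(C)COC2)(=O)=O)=O)C[CH:1][CH2:2][c:8]2c1c(c(c(F)c2)C)C`

What happens here is an attack of an aryl radical on an allyl group that makes a six-membered ring.

Reading the drawing first. In the reactant, C8 is the ring carbon with the unpaired electron. It has two ring neighbours: a carbon bearing a hydrogen and a carbon bearing the nitrogen. Going on around the ring from that nitrogen-bearing carbon, there are two adjacent methyl-bearing carbons, then a fluorine-bearing carbon. The nitrogen carries the allyl group, joined through its methylene to C1, and C2 is the terminal carbon. The nitrogen also carries a carbonyl group, and the benzene ring on that carbonyl holds a sulfonyl group.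

Now the bonds, as drawn. One bond forms, C2-C8, and none breaks. C2-C1 becomes a single bond. In the product, the unpaired electron sits on C1.

Two questions about the geometry, then. How long is C2-C8 at the saddle? And how does C2-C1 there compare with its length on either side?

For the double bond in the reactant, note C2-C1 of length 1.32 Å at the path's start. The two bonds in the saddle point come out as C2-C8 at 2.35 Å in the transition state and C2-C1 at 1.34 Å at the saddle. To compare, take C2-C8 at 1.51 Å at the end of the path and C2-C1 at 1.49 Å in the path's last minimum.

Now the energies. Here, the measure is gas-phase electronic energy, from the minimum at the start of the path. Coordinates and energies were computed with OrbMol v2 (a neural network potential). This step has a 4.0 kcal/mol barrier. And where does it land? The step comes with a reaction energy that comes to -40.3 kcal/mol from one end of the path to the other. One starting conformer lies behind the barrier. The potential was fitted to ωB97M-V/def2-TZVPD.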